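Take `[H]/N=[CH:8]\[C:1]([OH:3])=[CH:5]\C` as drawn. C1 carries a hydroxyl group, O3-H3, and a double bond to C5, and C5 bears a methyl group. C1 is also joined to C8, the carbon of a carbon-nitrogen double bond with a hydrogen on its nitrogen. The partner is `C=[C:10]=[O:4]`: C10 stands in the middle, with a methylene end on one side and O4 on the other.

What has to change to reach `[H]/N=[CH:8]\[CH:5](C)[C:1](=[O:3])[C:10](=C)[OH:4]`? You can read it off. C1-C8 breaks and C5-C8 forms, so C8 ends up on C5. C1-C10 is a new bond. O3-H3 breaks and O4-H3 forms, so the hydrogen passes from one oxygen to the other. C1-O3 rises to a double bond, while C5-C1 and C10-O4 each drop to a single bond. That makes three bonds formed and two broken, all in the same step.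

The saddle point and the minima on both sides were optimised at B3LYP-D3(BJ)/def2-SVP, in the gas phase. Every other level here is a single point on those geometries. So two questions are open: how high is the saddle point, and how far does that number differ from level to level?

Energies are given in electronic energy at B3LYP-D3(BJ)/def2-SVP in the gas phase, unless something else is named, and a barrier is counted from the separated molecules. What does the geometry's own level give? The calculation finds a barrier in electronic energy above the separated molecules at B3LYP-D3(BJ)/def2-SVP in the gas phase that comes to 39.9 kcal/mol.

What happens when you leave out the dispersion term? On those geometries you get a barrier in electronic energy above the separated molecules at B3LYP/def2-SVP//B3LYP-D3(BJ)/def2-SVP in the gas phase that comes to 46.2 kcal/mol. And the term itself? At B3LYP-D3(BJ)/def2-SVP, in electronic energy, the D3(BJ) dispersion term lowers the barrier, counted from the separated molecules, by 6.2 kcal/mol.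

Now for a further level, with another functional and another basis set. Here, on the same geometries, you get a barrier in electronic energy above the separated molecules at M06-2X/def2-TZVP//B3LYP-D3(BJ)/def2-SVP in the gas phase that comes to 46.9 kcal/mol. How large is the shift? Set against B3LYP-D3(BJ)/def2-SVP, M06-2X/def2-TZVP//B3LYP-D3(BJ)/def2-SVP raises the barrier, counted from the separated molecules, by 6.9 kcal/mol, both in electronic energy in the gas phase.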